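A: Start with the drawing, `C/[CH:8]=[CH:3]/[CH2:6][CH2:7]/[CH:4]=[CH:2]/c1ccccc1`. Two alkene units are joined by a chain of two methylene carbons, C6 and C7. The outer carbon of one alkene, C8, carries a methyl group. The outer carbon of the other alkene, C2, carries a phenyl ring.

B: And the inner alkene carbons, C3 and C4, are bonded to C6 and C7. What does the product ask of these six atoms?

A: In `C[C@@H:8]([CH:3]=[CH2:6])[C@H:2](c1ccccc1)[CH:4]=[CH2:7]` the C8-C2 bond forms and the C6-C7 bond breaks. C3-C6 rises to a double bond, and C7-C4 rises to a double bond. C8-C3 drops to a single bond, and C4-C2 drops to a single bond. The methyl and phenyl groups now stand on neighbouring carbons, and each of these also bears a vinyl group.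

B: What shape do the reacting atoms take at the saddle point?

A: They form a ring of six atoms, a boat. The saddle point and the minima on both sides were optimised at B3LYP-D3(BJ)/def2-SVP; every other level is a single point on those structures.

B: Then two things are open. How high is the barrier, and how does the number differ between these levels? State the convention before any energy.

A: For the energies, what follows is electronic energy at B3LYP-D3(BJ)/def2-SVP in the gas phase wherever nothing else is named, with each barrier counted from the reactant at its lowest located minimum.

B: Shifts before barriers, please.

A: For this saddle point, set against B3LYP-D3(BJ)/def2-SVP, M06-2X/6-311+G(d,p)//B3LYP-D3(BJ)/def2-SVP raises the barrier, counted from the reactant at its lowest located minimum, by 5.3 kcal/mol, both in electronic energy in the gas phase.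

B: And the remaining level?

A: Set against B3LYP-D3(BJ)/def2-SVP, ωB97M-V/def2-SVP//B3LYP-D3(BJ)/def2-SVP raises the barrier, counted from the reactant at its lowest located minimum, by 9.6 kcal/mol, both in electronic energy in the gas phase.

B: Now the barriers themselves, keeping that order of levels.

A: Keeping the structures of the saddle point and of the minima on both sides as B3LYP-D3(BJ)/def2-SVP gave them, the barrier in electronic energy above the reactant at its lowest located minimum in the gas phase is 39.5 kcal/mol at B3LYP-D3(BJ)/def2-SVP, 44.8 kcal/mol at M06-2X/6-311+G(d,p) and 49.1 kcal/mol at ωB97M-V/def2-SVP.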